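Student: How high is the barrier when the ring of `CC1(C)CC1(N)OC(=O)O` opens to `CC(C)(CC(=O)O)C(N)=O`, and what does the saddle point look like?

Let me begin with what a forecaster could see and what was hidden from it. It saw the two structures, the list of bonds that change, the method and the medium. It saw no number of the calculation.

Here is the labelled reaction: `CC1(C)[CH2:4][C:3]1(N)[O:2][C:7](=O)O>>CC(C)([CH2:4][C:7](=O)O)[C:3](N)=[O:2]`. In the reactant C3 and C4 are neighbours in a three-membered ring. C3 bears an amino group and the oxygen O2, and O2 is bonded to C7, which has a carbonyl oxygen and a hydroxyl group. Between reactant and product C4-C7 forms, C3-C4 breaks and C7-O2 breaks. C3-O2 rises to a double bond. The reacting atoms C4, C3, O2 and C7 make a ring of four atoms at the transition state.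

Now the reasoning of the forecaster. The forecaster pictured the amino group as the engine of the step. It reasoned that the nitrogen lone pair would support positive character growing on C3, and that O2 would take on carbonyl character alongside. The forecaster thought that this would push electron density toward C4, and that C4 would then attack C7 as a nucleophile. To the forecaster a four-centre arrangement with charge separation and a migrating acyl group was costly, so it expected a high barrier. The forecaster assumed that the new carbon-carbon bond would form only as the ring bond breaks, so it expected a transition state that would be neither early nor late. It guessed that C4-C7 would be partly made there, and that C7-O2 would be clearly stretched.

Next come the calculated values. Bond orders and charges are ours, at B3LYP-D3(BJ)/def2-SVP on the geometries of the RGD1 data set; the energies are that set's own, at B3LYP-D3/TZVP; the set assigned the saddle point to this reaction with a trained classifier, and it reports no path followed from it at a DFT level. For everything below, the level is B3LYP-D3/TZVP in the gas phase and the energies are given in electronic energy, unless something else is named; a barrier is counted from the reactant as the data set optimised it on its own.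

Geometry comes before energy. The saddle point shows 2.13 Å for C4-C7 and 1.98 Å for C3-C4 and 1.47 Å for C7-O2 at the transition state. For the electronic picture, bond orders are Wiberg bond orders in the IAO basis and charges are IAO charges, at B3LYP-D3(BJ)/def2-SVP on the data set's geometries. The calculation gives a C4-C7 bond order of 0.36 at the transition state, a C3-C4 bond order of 0.33 and a C7-O2 bond order of 0.76. On how far each has come: C4-C7 has made 37% of its change in bond order, and C3-C4 has made 65% of its change in bond order. For the carbon-oxygen bond, C7-O2 has made 30% of its change in bond order. On the two breaking bonds: at the transition state, C3-C4 is further along than C7-O2. Across the set, on average the three forming and breaking bonds stand at 44% of their change in bond order at the transition state. The charges that the calculation gives are -0.44 e on C4 and 0.43 e on C3.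

Now your question about the height. The calculation gives a barrier in electronic energy at B3LYP-D3/TZVP in the gas phase (above the reactant as the data set optimised it on its own) that comes to 53.2 kcal/mol. For the balance of the two sides it gives a reaction energy of -32.8 kcal/mol in electronic energy at B3LYP-D3/TZVP in the gas phase (between the molecules of the two sides, each as the data set optimised it on its own). For the way back it gives an 86.0 kcal/mol reverse barrier in electronic energy at B3LYP-D3/TZVP in the gas phase (above the product as the data set optimised it on its own).

The verdicts remain, item by item. On the barrier: the blind forecast of 38.0 kcal/mol for the barrier in electronic energy at B3LYP-D3/TZVP in the gas phase (above the reactant as the data set optimised it on its own) was 15.2 kcal/mol too low. On the position of the saddle point: the blind forecast that the transition state would be central holds: the saddle point is central. On the forming bond: the blind forecast of 2.10 Å for C4-C7 at the transition state was 0.03 Å too short, which counts as a hit. On the carbon-oxygen bond: the forecast of 1.80 Å for C7-O2 was 0.33 Å too long.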